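`F[Si:8](F)(F)[CH2:4]/[CH:3]=[CH:6]/c1ccoc1`

The reactant carries a trifluorosilyl group on the methylene carbon C4. C4 is bonded to C3, C3 is joined by a double bond to C6, and C6 bears a furan ring through a ring carbon that is not next to the oxygen. That ring has five members, one of them oxygen. C3 and C6 each also carry one hydrogen, and C4 carries two. The step as drawn runs `F[Si:8](F)(F)[CH2:4]/[CH:3]=[CH:6]/c1ccoc1>>F[Si:8](F)(F)[C@H:6](c1ccoc1)[CH:3]=[CH2:4]`. As drawn, from left to right, this step is a 1,3-silyl shift of an allylsilane.

Comparing the two sides, Si8-C4 breaks and Si8-C6 forms, so the silicon moves from one end of the three-carbon unit to the other. In the same step, C4-C3 rises to a double bond and C3-C6 drops to a single bond. C4 ends as a terminal methylene group, and C6 ends with four different groups: silicon, hydrogen, the furan ring and C3. The furan ring stays as drawn on both sides.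

How high is the saddle point that links these two structures? From which point is that height counted? What happens to the number when the same geometries are taken to other levels of theory? And where does the step end?

For the energies that now enter, unless the sentence names something else, read every energy as electronic energy at ωB97M-V/def2-TZVP on geometries from B3LYP-D3(BJ)/def2-SVP in the gas phase and every barrier as measured from the reactant at its lowest located minimum. The calculation assigns the step a 48.4 kcal/mol barrier above the reactant at its lowest located minimum, in electronic energy at ωB97M-V/def2-TZVP//B3LYP-D3(BJ)/def2-SVP in the gas phase.

The path also has a minimum of its own at the reactant end, and this is a second starting point for the count. Counted from there, the step has a 48.3 kcal/mol barrier above the minimum at the reactant end of the path, in electronic energy at ωB97M-V/def2-TZVP//B3LYP-D3(BJ)/def2-SVP in the gas phase.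

The next question concerns the level of theory, with the geometries kept as they are. The barrier in electronic energy above the reactant at its lowest located minimum in the gas phase, always with the saddle point and the minima on both sides as optimised at B3LYP-D3(BJ)/def2-SVP, comes to 48.3 kcal/mol at B3LYP-D3(BJ)/def2-SVP, 47.4 kcal/mol at M06-2X/6-311+G(d,p), 47.6 kcal/mol at M06-2X/def2-TZVP, 48.2 kcal/mol at ωB97X-D/def2-SVP and 48.4 kcal/mol at ωB97M-V/def2-TZVP.

How does each of these values stand against the level of the geometries themselves? In electronic energy in the gas phase, the change from B3LYP-D3(BJ)/def2-SVP to M06-2X/6-311+G(d,p)//B3LYP-D3(BJ)/def2-SVP moves the barrier, counted from the reactant at its lowest located minimum, by 0.9 kcal/mol: the two values count as about the same. Likewise, in electronic energy in the gas phase, the change from B3LYP-D3(BJ)/def2-SVP to M06-2X/def2-TZVP//B3LYP-D3(BJ)/def2-SVP moves the barrier, counted from the reactant at its lowest located minimum, by 0.7 kcal/mol: the two values count as about the same. In the same terms, in electronic energy in the gas phase, the change from B3LYP-D3(BJ)/def2-SVP to ωB97X-D/def2-SVP//B3LYP-D3(BJ)/def2-SVP moves the barrier, counted from the reactant at its lowest located minimum, by 0.1 kcal/mol: the two values count as about the same.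

What remains is where the step leads. The step carries a reaction energy that comes to 6.7 kcal/mol between the minima at the two ends of the path, in electronic energy at B3LYP-D3(BJ)/def2-SVP in the gas phase. The step has a reaction energy that comes to 6.0 kcal/mol between the minima at the two ends of the path, in electronic energy at ωB97M-V/def2-TZVP//B3LYP-D3(BJ)/def2-SVP in the gas phase.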